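`CN(C)C(=O)c1ccc([C:7]2=[CH:10][C:4](=[O:9])[C:3](=[O:8])[O:1]2)cc1`

Which groups sit on the reacting atoms? The five-membered ring holds one oxygen, O1, and four carbons, C3, C4, C10 and C7. C7 carries a phenyl ring, and that phenyl ring bears a dimethylamide group para to C7. C10 bears one hydrogen and is joined to C7 by the double bond of the ring. C4 bears the carbonyl oxygen O9. C3 bears the carbonyl oxygen O8 and is also bound to O1, so the two carbonyl carbons stand side by side, and C3 closes the ring.

What does the step do with this ring? The reaction as drawn is `CN(C)C(=O)c1ccc([C:7]2=[CH:10][C:4](=[O:9])[C:3](=[O:8])[O:1]2)cc1>>CN(C)C(=O)c1ccc([C:7]([CH:10]=[C:4]=[O:9])=[O:1])cc1.[C-:3]#[O+:8]`. One molecule gives two, and the ring is gone on the product side.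

Which atoms leave? C3 and O8 depart as carbon monoxide, `[C-]#[O+]`. Everything else stays in one open chain, `CN(C)C(=O)c1ccc(C(=O)C=C=O)cc1`.

Which bonds must go? C3 holds its place in the ring through two bonds, O1-C3 and C3-C4, and both break in the same step. O8 is then the one partner left to C3, and C3-O8 rises to a triple bond.

What becomes of the atoms left in the chain? O1 stays on C7, and O1-C7 rises to a double bond, so C7 is now a ketone carbon with the phenyl ring on it. C10-C7 drops to a single bond. C4-C10 rises to a double bond, so C10, C4 and O9 form a ketene end. The phenyl ring and the dimethylamide group keep all their bonds as drawn.

How high is the pass between these structures?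

Energies are electronic, at B3LYP-D3(BJ)/def2-SVP; the barrier is counted from the minimum at the reactant end of the path; each number in a solvent rests on single points at the gas-phase geometries and is set against the gas phase; 0.5 kcal/mol or less counts as about the same. The calculation finds a barrier of 28.4 kcal/mol in the gas phase for this loss of carbon monoxide.

In the conductor-like model acetonitrile raises the barrier by 3.4 kcal/mol and toluene raises it by 1.9 kcal/mol. In SMD acetonitrile raises the barrier by 4.7 kcal/mol and toluene raises it by 3.0 kcal/mol. The two continuum models part most for acetonitrile: SMD gives a barrier 1.3 kcal/mol higher than the conductor-like model.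

Charges are IAO charges. The labelled atoms are, as drawn in the reactant, the ring atoms O1, C3, C4, C10 and C7 and the carbonyl oxygens O8 and O9; at them O1-C3 and C3-C4 break, O1-C7 and C4-C10 rise to double bonds, C3-O8 rises to a triple bond, and C10-C7 drops to a single bond. Signs aside, the labelled atoms bear about as much charge at the transition state as at the reactant end of the path. Of every 100 steps computed alike whose labelled atoms bear about as much charge, signs aside, at the transition state, acetonitrile in the conductor-like model lowers the barrier in 46, leaves it about the same in 36 and raises it in 18: this step is one of the 18 with the higher barrier; in SMD acetonitrile raises this step's barrier.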